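`CC[C:9](=[O:2])[C@:3]([O-:7])([OH:4])[CH:6]1CC1`

A: C3 bears a negatively charged oxygen, O7, a hydroxyl oxygen, O4, and a cyclopropyl group attached through C6. Next to it stands C9, a carbonyl carbon with O2 and an ethyl group.

B: Write out the step.

A: As drawn, it is `CC[C:9](=[O:2])[C@:3]([O-:7])([OH:4])[CH:6]1CC1>>CC[C@:9]([O-:2])([C:3](=[O:7])[OH:4])[CH:6]1CC1`.

B: Which bonds change?

A: C6-C9 forms and C3-C6 breaks, so the cyclopropyl group moves from C3 to C9. O7-C3 rises to a double bond and C9-O2 drops to a single bond. The formal negative charge ends on O2, and C3 ends as the carbon of a carboxylic acid group.

A: The step drawn here, read from left to right, is a 1,2-shift of a carbon group in the hydroxide adduct of an aliphatic 1,2-diketone, the migration step of the benzilic acid rearrangement.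

B: How high is the barrier, then? Is that one number, or does it shift with the kind of energy and with the point from which we count?

A: We start with the convention. Unless something else is named, an energy here is an electronic energy at ωB97M-V/def2-TZVP on geometries from B3LYP-D3(BJ)/ma-def2-SVP (with p functions on hydrogen) in a conductor-like polarizable continuum model of water, and a barrier is counted from the reactant at its lowest located minimum; the geometries were optimised in that medium too.

B: And the bare climb to the saddle point?

A: The calculation puts it at a 24.0 kcal/mol barrier in electronic energy above the reactant at its lowest located minimum at ωB97M-V/def2-TZVP//B3LYP-D3(BJ)/ma-def2-SVP (with p functions on hydrogen) in a conductor-like polarizable continuum model of water.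

B: Now add the zero-point term.

A: That version of the climb is a 23.0 kcal/mol barrier in electronic energy with zero-point energy above the reactant at its lowest located minimum at ωB97M-V/def2-TZVP//B3LYP-D3(BJ)/ma-def2-SVP (with p functions on hydrogen) in a conductor-like polarizable continuum model of water. Going from electronic energy to electronic energy with zero-point energy at B3LYP-D3(BJ)/ma-def2-SVP (with p functions on hydrogen) in a conductor-like polarizable continuum model of water moves the barrier, counted from the reactant at its lowest located minimum, by 1.0 kcal/mol, which counts as about the same.

B: Enthalpy next?

A: For the enthalpy, the saddle point stands at a 22.7 kcal/mol barrier in enthalpy above the reactant at its lowest located minimum at ωB97M-V/def2-TZVP//B3LYP-D3(BJ)/ma-def2-SVP (with p functions on hydrogen) in a conductor-like polarizable continuum model of water. Going from electronic energy to enthalpy at B3LYP-D3(BJ)/ma-def2-SVP (with p functions on hydrogen) in a conductor-like polarizable continuum model of water lowers the barrier, counted from the reactant at its lowest located minimum, by 1.3 kcal/mol.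

B: And free energy?

A: The harmonic treatment yields a 23.6 kcal/mol barrier in free energy (harmonic, 1 atm) above the reactant at its lowest located minimum at ωB97M-V/def2-TZVP//B3LYP-D3(BJ)/ma-def2-SVP (with p functions on hydrogen) in a conductor-like polarizable continuum model of water. Going from electronic energy to free energy (harmonic, 1 atm) at B3LYP-D3(BJ)/ma-def2-SVP (with p functions on hydrogen) in a conductor-like polarizable continuum model of water moves the barrier, counted from the reactant at its lowest located minimum, by 0.4 kcal/mol, which counts as about the same.

B: What about the low modes?

A: Treating them by Grimme's scheme yields a 23.4 kcal/mol barrier in free energy (low modes after Grimme, 1 atm) above the reactant at its lowest located minimum at ωB97M-V/def2-TZVP//B3LYP-D3(BJ)/ma-def2-SVP (with p functions on hydrogen) in a conductor-like polarizable continuum model of water.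

B: What does the standard state mean for a free energy of a dissolved species?

A: It is the reference pressure or concentration at which each species is taken when its free energy is quoted.

B: Then change it.

A: The harmonic figure becomes a 23.6 kcal/mol barrier in free energy (harmonic, 1 M) above the reactant at its lowest located minimum at ωB97M-V/def2-TZVP//B3LYP-D3(BJ)/ma-def2-SVP (with p functions on hydrogen) in a conductor-like polarizable continuum model of water. With Grimme's low modes, the calculation has a 23.4 kcal/mol barrier in free energy (low modes after Grimme, 1 M) above the reactant at its lowest located minimum at ωB97M-V/def2-TZVP//B3LYP-D3(BJ)/ma-def2-SVP (with p functions on hydrogen) in a conductor-like polarizable continuum model of water.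

B: Everything so far starts from the reactant at its lowest located minimum. Is there another starting point?

A: The path has a minimum at its reactant end, and that is a zero of its own. Counted from there, the step has a 21.3 kcal/mol barrier in electronic energy above the minimum at the reactant end of the path at ωB97M-V/def2-TZVP//B3LYP-D3(BJ)/ma-def2-SVP (with p functions on hydrogen) in a conductor-like polarizable continuum model of water.

B: Where does the step lead?

A: The step shows a -6.3 kcal/mol reaction energy in electronic energy between the minima at the two ends of the path at ωB97M-V/def2-TZVP//B3LYP-D3(BJ)/ma-def2-SVP (with p functions on hydrogen) in a conductor-like polarizable continuum model of water. The calculation also gives a -5.0 kcal/mol reaction energy in electronic energy between the minima at the two ends of the path at B3LYP-D3(BJ)/ma-def2-SVP (with p functions on hydrogen) in a conductor-like polarizable continuum model of water.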